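Notes to myself, so I can rebuild this step later. Start at the reactant end, with the drawing and nothing else: `FC(F)[C:6]#[N+:1][S-:8].COC[C:4](c1ncco1)=[O:5]>>COC[C@:4]1(c2ncco2)[C:6](C(F)F)=[N:1][S:8][O:5]1`. As drawn, from left to right, this step is a 1,3-dipolar cycloaddition of a nitrile sulfide to a carbonyl group. This way round is computed here as a rival to the other one; whether partners of these two kinds take it in an experiment is not said here.

Read the left side atom by atom. In `FC(F)[C:6]#[N+:1][S-:8]`, C6 carries the difluoromethyl group and has a triple bond to N1, and N1 is bonded to S8. N1 has a formal plus charge and S8 a formal minus charge. That makes C6, N1 and S8 a chain of three atoms, with C6 and S8 at its ends. In `COC[C:4](c1ncco1)=[O:5]`, C4 is the carbonyl carbon, double-bonded to O5, and it also carries the methoxymethyl group and an oxazole ring. C4 and O5 are the two ends of the carbonyl group.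

Now the right side. The drawing pairs C6 with C4 and S8 with O5. Two bonds form: C6-C4 and S8-O5. C4-O5 drops to a single bond. C6-N1 drops to a double bond. The product `COC[C@@:4]1(c2ncco2)[O:5][S:8][N:1]=[C:6]1C(F)F` holds a new five-membered ring. Going round it: C4, C6, N1, S8, O5, and back to C4. C4 now carries O5, C6, the oxazole ring and the methoxymethyl group. As drawn, the product has no formal charges, and the oxazole ring and the methoxymethyl group look the same on both sides.

For the numbers from here on, energies are given in electronic energy at B3LYP-D3(BJ)/def2-SVP in the gas phase, unless something else is named, and a barrier is counted from the complex of the two partners. Likewise, charges are IAO charges and bond orders are Wiberg bond orders in the IAO basis.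

The bonds to watch along the path are C6-C4 and S8-O5. At 50% of the stretch of the path in which the bonds change the electronic energy at B3LYP-D3(BJ)/def2-SVP in the gas phase is 22.6 kcal/mol above the complex of the two partners, with C6-C4 at 1.99 Å (bond order 0.41), S8-O5 at 2.42 Å (0.28).

How high is the barrier? The calculation gives a barrier in electronic energy above the complex of the two partners at B3LYP-D3(BJ)/def2-SVP in the gas phase that comes to 22.6 kcal/mol. Beside it stands a barrier in electronic energy above the complex of the two partners at ωB97M-V/def2-TZVP//B3LYP-D3(BJ)/def2-SVP in the gas phase that comes to 22.4 kcal/mol.

Where does the transition state lie? The transition state comes at 51% of the stretch of the path in which the bonds change.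

And how far have the bond changes come there? Judged by how far the bond changes have come at the transition state, 40% on average (under 40% early, over 60% late), the transition state is central; the per cent of the stretch says where it lies on the way, which is another measure. The path has a single stage.

Now C6-C4 and S8-O5 once more. At 99% of the stretch of the path in which the bonds change the electronic energy at B3LYP-D3(BJ)/def2-SVP in the gas phase is 0.5 kcal/mol above the complex of the two partners, with C6-C4 at 1.56 Å (bond order 0.91), S8-O5 at 1.87 Å (0.77).

At 99% of that stretch the path is not yet at its end: the energy there lies 7.6 kcal/mol above the minimum at the product end of the path. The calculation puts the step at a reaction energy in electronic energy between the minima at the two ends of the path at B3LYP-D3(BJ)/def2-SVP in the gas phase that comes to -7.1 kcal/mol. This step's reaction energy is better taken from ωB97M-V/def2-TZVP, which on the same geometries gives -21.8 kcal/mol.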